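The bonds to be made and broken can be read from `C[N:4]([CH:1]=[O:3])[C:8](N)([OH:9])[CH3:5]>>C[N:4]([CH:1]([OH:3])[CH3:5])[C:8](N)=[O:9]`. In this step a carbon-carbon bond forms, a hydrogen-oxygen bond forms, a carbon-carbon bond breaks, a hydrogen-oxygen bond breaks, a carbon-oxygen single bond becomes a double bond and a carbon-oxygen double bond becomes a single bond; the steps of its class, steps that start from one molecule, taken from two public data sets and computed anew, all share this pattern of bonds between the same elements. Of a structure only the changing bonds, and which of them have an atom in common, decide on membership; 10 non-hydrogen atoms is the largest member's size. C1-C5 and O3-H9 form, while C5-C8 and O9-H9 break. The reactant is a formamide whose nitrogen N4 carries three groups: a methyl group, the formyl carbon C1 with its hydrogen and the double-bonded oxygen O3, and the carbon C8. C8 bears four substituents: N4, an amino group, the methyl carbon C5 and the hydroxyl oxygen O9 with its hydrogen H9. The chain O3, C1, N4, C8, O9 links the two oxygens through N4. C1-O3 drops to a single bond and C8-O9 rises to a double bond. At the saddle point six of the seven named atoms form a ring, and the seventh lies outside it. The product is a urea: C8 is now a carbonyl carbon carrying O9, the amino group and N4. C1 now bears its hydrogen, the methyl group built on C5, the new hydroxyl group of O3 and the former H9, and N4. Barriers from the minimum at the reactant end of the path, in electronic energy, in the gas phase, on geometries optimised at B3LYP-D3(BJ)/def2-SVP. At B3LYP/def2-SVP this step's barrier is 75.1 kcal/mol, at B3LYP-D3(BJ)/def2-SVP 73.9 kcal/mol: a move by -1.2 kcal/mol. Among the 178 steps of its class computed alike the median move is -0.9 kcal/mol; between -1.9 kcal/mol and 0.0 kcal/mol lie eight of ten: this step lies inside that span. Here the allowance outweighs the class's median move, -0.9 kcal/mol; take the barrier at B3LYP/def2-SVP of a next step computed alike and add the median of its class; the barrier at B3LYP-D3(BJ)/def2-SVP should lie within 1.0 kcal/mol of that: eight of ten or more of the counted steps lay inside. Left as it stands, this step's 75.1 kcal/mol at B3LYP/def2-SVP lies 1.2 kcal/mol from its barrier at B3LYP-D3(BJ)/def2-SVP; the class's median added gives a sum of 74.2 kcal/mol, 0.3 kcal/mol away: within the allowance. This step belongs to the 178 steps counted.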